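The question is which bonds change in this step, how far its barrier is corrected, and what margin to keep on a further step. On the reactant side of `C/C=[C:8](O)\[C:7](=[CH:1]\N)[NH2:3]>>C/C=[C:8](/O)[CH:1](N)[C-:7]=[NH2+:3]`, C8 bears a hydroxyl group and a double bond to a carbon that carries a methyl group, C7 bears the amino group N3, and C1 bears a hydrogen and a second amino group. A class here gathers steps in which the same bonds change; in this step a carbon-carbon bond forms, a carbon-carbon bond breaks, a carbon-nitrogen single bond becomes a double bond and a carbon-carbon double bond becomes a single bond; its fellow members are steps that start from one molecule, from a public data set, recomputed here. For the class it counts which bonds change and which of them share an atom, nothing else in the molecule; no member has more than 10 non-hydrogen atoms. The reactant is a neutral open chain of five carbons, with two carbon-carbon double bonds, one of them C7-C1, on either side of the single bond C8-C7. C8-C7 breaks and C8-C1 forms, C7-C1 drops to a single bond, and C7-N3 rises to a double bond. At the saddle point C1, C7 and C8 form a three-membered ring, with N3 outside it. In the product C1 bears C7, C8, a hydrogen and the second amino group; C7 holds a formal negative charge and no hydrogen; N3 holds a formal positive charge and two hydrogens. In this class one molecule passes through the saddle point; level, geometries and harmonic frequencies: B3LYP-D3(BJ)/def2-SVP, gas phase; both barriers count from the minimum at the reactant end of the path. At absolute zero the vibrations still hold energy, the zero-point energy; its change up to the saddle point corrects the electronic barrier. With zero-point energy the barrier of this step reads 54.9 kcal/mol, in electronic energy 56.8 kcal/mol: they differ by the correction, -1.9 kcal/mol. Counted over 110 of the class's steps, the correction has a median of -2.0 kcal/mol; the middle four fifths reach from -2.6 kcal/mol to -1.6 kcal/mol; the step told here lies inside that range. The rule to carry over: electronic barrier less 2.0 kcal/mol gives the barrier with zero-point energy, within 0.6 kcal/mol for at least four in five counted steps. Tried on this step: 56.8 kcal/mol with 2.0 kcal/mol taken off comes to 54.8 kcal/mol; the calculation gives 54.9 kcal/mol: 0.1 kcal/mol off, inside the margin.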